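The reactant `C[C@]1(c2ccccc2)C[C@@H:3]2[CH:9]=[CH:8][C@H:1]1[C:4](=O)[O:7]2` is a bridged bicycle with C1 and C3 as its bridgeheads. C1 carries one hydrogen and is bonded to C8, to the carbonyl carbon C4 and to a quaternary carbon that bears a methyl group and a phenyl group. C3 also carries one hydrogen; it is bonded to C9, to the ring oxygen O7 and to a methylene group, whose other neighbour is that same quaternary carbon. Three bridges therefore link C1 and C3: the alkene unit of C8 and C9, the ester unit of C4 and O7, and the saturated unit of the methylene group and the quaternary carbon. The quaternary carbon stands next to C1 and one atom removed from C3.

The step as drawn is `C[C@]1(c2ccccc2)C[C@@H:3]2[CH:9]=[CH:8][C@H:1]1[C:4](=O)[O:7]2>>O=[C:4]=[O:7].C[C@]1(c2ccccc2)C[CH:3]=[CH:9][CH:8]=[CH:1]1`. The step drawn here, read from left to right, is a retro-Diels-Alder loss of carbon dioxide from the bicyclic adduct of a 2-pyrone and an alkene. Two bonds break, C1-C4 and C3-O7. In the drawing, C1-C8 and C9-C3 each rise to a double bond, C8-C9 drops to a single bond, and O7-C4 rises to a double bond. C4 and O7 leave as carbon dioxide, and the other ring atoms remain as the cyclohexadiene `C[C@@]1(c2ccccc2)C=CC=CC1`, which keeps the methyl and phenyl groups on its quaternary carbon.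

Two conventions govern the account of the path. Unless something else is named, an energy here is an electronic energy at B3LYP-D3(BJ)/def2-SVP in the gas phase and a barrier is counted from the minimum at the reactant end of the path. By bond order is meant the Wiberg bond order in the IAO basis.

Where along the stretch in which these bonds change does the transition state lie? 51% of the stretch of the path in which the bonds change lies before the transition state. The saddle point carries a 31.4 kcal/mol barrier in electronic energy above the minimum at the reactant end of the path at B3LYP-D3(BJ)/def2-SVP in the gas phase. The same saddle point has a 38.2 kcal/mol barrier in electronic energy above the minimum at the reactant end of the path at ωB97M-V/def2-TZVP//B3LYP-D3(BJ)/def2-SVP in the gas phase.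

How far have C1-C4 and C3-O7 come by then? The two breaking bonds have made 53% of their change in bond order at the transition state, on average: by that measure (under 40% early, over 60% late) it is central; where it lies on the way, in per cent of the stretch, is another measure. C3-O7 is further along than C1-C4 at the transition state.

Do C3-O7 and C1-C4 change together, or one after the other? Along the path C3-O7 changes before C1-C4. Along the path the bonds change in one stage. Bond by bond, C3-O7 has made half of its change by 37% of the stretch of the path in which the bonds change, and C1-C4 has made half of its change by 60% of that stretch.

Attention goes to C1-C4 and C3-O7: 50% into the stretch of the path in which the bonds change, the electronic energy at B3LYP-D3(BJ)/def2-SVP in the gas phase stands at 31.4 kcal/mol above the minimum at the reactant end of the path; C1-C4 is 1.76 Å long (bond order 0.63), C3-O7 is 2.20 Å long (0.28). Attention then returns to C1-C4 and C3-O7: 98% into that stretch the energy stands at 10.4 kcal/mol; C1-C4 is 2.36 Å long (bond order 0.09), C3-O7 is 2.55 Å long (0.02). The path goes on beyond the point at 98% of that stretch: the energy there is still 19.1 kcal/mol above the minimum at the product end of the path. The step comes with a reaction energy that comes to -8.7 kcal/mol in electronic energy between the minima at the two ends of the path at B3LYP-D3(BJ)/def2-SVP in the gas phase.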